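At the reactant end of the path stands `N[C:5](C(=O)O)([C-:8]=[NH2+:3])[CH3:7]`. C5 carries four substituents: an amino group, a carboxylic acid group, the methyl carbon C7 and the carbon C8. C8 is drawn with a negative formal charge and a double bond to N3, which bears the positive formal charge. C8 has only these two neighbours, C5 and N3.

The product is `N/[C:5](C(=O)O)=[C:8](\[NH2:3])[CH3:7]`. Here the methyl group sits on C8. Reading one structure against the other gives the list of changes. C7-C5 breaks. C7-C8 forms. C8-C5 rises to a double bond, and C8-N3 drops to a single bond, which leaves N3 as a plain amino nitrogen and removes both formal charges. C7 moves from one carbon to its direct neighbour, so the reacting atoms C5, C7 and C8 form a ring of three atoms at the transition state.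

Several things are open. Does the methyl group travel in a single pass, or does it rest somewhere on the way? Where on the path does the transition state lie? How high is the barrier? And how do the two bonds of C7 stand at chosen points of the path?

The course of the path comes first, and on this the calculation finds that the path runs in one stage.

To follow the methyl group, two conventions are needed. On the bonds, charges are IAO charges and bond orders are Wiberg bond orders in the IAO basis. On the energies, what follows is electronic energy at B3LYP-D3(BJ)/def2-SVP in the gas phase wherever nothing else is named, with each barrier counted from the minimum at the reactant end of the path.

Now look at C7 and its two carbon partners, and ask how long its two contacts are and what the energy is there. The calculation gives that at 23% of the stretch of the path in which the bonds change the electronic energy at B3LYP-D3(BJ)/def2-SVP in the gas phase is 25.0 kcal/mol above the minimum at the reactant end of the path, with C7-C8 at 2.16 Å (bond order 0.13), C7-C5 at 1.75 Å (0.78).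

Next, where is the top? According to the calculation, the transition state lies at 52% of the stretch of the path in which the bonds change. Taking the bond changes as the yardstick, judged by how far the bond changes have come, the transition state is central.

How high is that top? The calculation gives a barrier of 36.8 kcal/mol in electronic energy above the minimum at the reactant end of the path at B3LYP-D3(BJ)/def2-SVP in the gas phase. On the same geometries, the second method gives a barrier of 39.4 kcal/mol in electronic energy above the minimum at the reactant end of the path at ωB97M-V/def2-TZVP//B3LYP-D3(BJ)/def2-SVP in the gas phase.

What about the timing of the two bonds of C7? The calculation finds that C7-C5 reaches half of its change at 47% of the stretch of the path in which the bonds change. It also finds that C7-C8 reaches half of its change at 57% of that stretch.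

What remains is the far side of the top, where the thing to look at is again the pair of distances from C7 to its two carbon partners, along with the energy. The calculation finds that at 75% of the stretch of the path in which the bonds change the electronic energy at B3LYP-D3(BJ)/def2-SVP in the gas phase is 26.6 kcal/mol above the minimum at the reactant end of the path, with C7-C8 at 1.75 Å (bond order 0.80), C7-C5 at 2.15 Å (0.15).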